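The bonds to be made and broken can be read straight off the drawn reaction: `C[C@@H:8]1[CH:7]=[C:6](C(F)(F)F)[CH2:2][C:4](=O)[O:9]1>>C/[CH:8]=[CH:7]\[C:6](C(F)(F)F)=[CH2:2].O=[C:4]=[O:9]`. C2-C4 breaks and C8-O9 breaks. Nothing new is joined. Every other change sits on a bond that is already there: C2-C6 rises to a double bond, C7-C8 rises to a double bond, O9-C4 rises to a double bond, and C6-C7 drops to a single bond.

Start with the lactone, `C[C@@H:8]1[CH:7]=[C:6](C(F)(F)F)[CH2:2][C:4](=O)[O:9]1`. Its ring has six atoms, running C8, C7, C6, C2, C4, O9 and back to C8. C4 is the carbonyl carbon of the ester group, and O9 is the ring oxygen, joined to C4 on one side and C8 on the other. C2 is a methylene between C4 and C6. C6 bears the trifluoromethyl group and shares the ring double bond with C7. C8 bears the methyl group and is the one stereocentre.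

Now cut the ring at the two breaking bonds. One fragment holds C4 with its two oxygens, and that is carbon dioxide, `O=C=O`. The other fragment is the chain C2, C6, C7, C8 with its two substituents, and that is the diene `[CH2:2]=[C:6](/[CH:7]=[CH:8]\C)C(F)(F)F`. C2 is now its methylene end, C6 still bears the trifluoromethyl group, and C8 is a plain alkene carbon bearing the methyl group, so the stereocentre is gone. The double bond between C7 and C8 is drawn cis, with the methyl group and C6 on the same side. The whole change is one loss of carbon dioxide, written as a single step, and the practical question is what that step costs.

No structure was relaxed in a solvent: each number there rests on single points at the gas-phase geometries and is set against the gas phase; energies are electronic, at B3LYP-D3(BJ)/def2-SVP, the barrier counted from the minimum at the reactant end of the path; 0.5 kcal/mol or less counts as about the same. Opening the lactone and releasing carbon dioxide comes in the calculation with a barrier of 45.9 kcal/mol in the gas phase. The trifluoromethyl group stays on C6 on both sides of the arrow. In acetonitrile the conductor-like model lowers the barrier by 1.8 kcal/mol and SMD lowers it by 1.5 kcal/mol. The methyl group stays on C8 in the lactone and in the diene. In toluene the conductor-like model lowers the barrier by 0.9 kcal/mol and SMD lowers it by 0.5 kcal/mol: the second counts as about the same as in the gas phase. Acetonitrile leaves the barrier 0.9 kcal/mol below where toluene leaves it, both in the conductor-like model. The carbonyl oxygen on C4 ends up as the second oxygen of carbon dioxide. Charges are IAO charges. The labelled atoms are C2, C4, C6, C7, C8 and O9, the ring of the lactone as drawn: at them C2-C4 and C8-O9 break, C2-C6, C7-C8 and O9-C4 rise to double bonds, and C6-C7 drops to a single bond. Signs aside, the labelled atoms bear 0.12 e more charge at the transition state than at the reactant end of the path. Take 100 steps computed alike whose labelled atoms bear over 0.10 e more charge, signs aside, at the transition state: acetonitrile in the conductor-like model lowers the barrier in 64 of them, leaves it about the same in 20 and raises it in 16; this step is among the 64 with the lower barrier; in SMD acetonitrile lowers this step's barrier.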